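`CO[c:7]1o[cH:1][cH:5][cH:4]1.C/[N:3]=[CH:6]/c1ccncc1`

I start with the groups. A methoxy group sits on C7 of the furan `CO[c:7]1o[cH:1][cH:5][cH:4]1`. C1, on the far side of the ring oxygen, carries only hydrogen. In the imine `C/[N:3]=[CH:6]/c1ccncc1`, N3 carries a methyl group and C6 carries a pyridine ring. Now I write the whole step: `CO[c:7]1o[cH:1][cH:5][cH:4]1.C/[N:3]=[CH:6]/c1ccncc1>>CO[C@@:7]12O[C@@H:1]([CH:5]=[CH:4]1)[C@H:6](c1ccncc1)[N:3]2C`. The step drawn here, read from left to right, is a hetero-Diels-Alder reaction of a diene with a heterodienophile. Two bonds form: C1-C6 and C7-N3. C5-C4 rises to a double bond. C1-C5, C4-C7 and C6-N3 each drop to a single bond.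

How high should the climb be? The forecaster reasoned that the pyridine ring would make the imine a somewhat better partner than a plain aldimine. It still judged an unactivated, unprotonated imine to be a poor partner. The forecaster expected the furan to surrender the stabilization of its ring at the transition state. And the end of the step? The forecaster reasoned that two new single bonds would replace the pi bonds given up. It expected the lost ring stabilization and the bridged frame to erode that gain. It also thought that a new carbon-nitrogen bond from an imine would pay less than a carbon-carbon bond from an alkene. It expected a downhill reaction in electronic energy.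

Now I fix the terms. My setting is this: the setting, unless another is named: electronic energy, ωB97M-V/def2-TZVP//B3LYP-D3(BJ)/def2-SVP, the gas phase, with a barrier measured from the separated molecules. The calculation finds a barrier of 20.4 kcal/mol at ωB97M-V/def2-TZVP//B3LYP-D3(BJ)/def2-SVP in the gas phase, in electronic energy, above the separated molecules. The blind forecast of 29.0 kcal/mol for the barrier in electronic energy above the separated molecules at ωB97M-V/def2-TZVP//B3LYP-D3(BJ)/def2-SVP in the gas phase lies 8.6 kcal/mol over the calculated value.

I move on to the other kinds of energy. Next comes a barrier of 21.5 kcal/mol at ωB97M-V/def2-TZVP//B3LYP-D3(BJ)/def2-SVP in the gas phase, in electronic energy with zero-point energy, above the separated molecules. The enthalpy of activation is the heat content of the saddle point minus that of the starting molecules, with vibrational motion included. For this quantity I write down a barrier of 20.8 kcal/mol at ωB97M-V/def2-TZVP//B3LYP-D3(BJ)/def2-SVP in the gas phase, in enthalpy, above the separated molecules. Free energy is my next stop, with a barrier of 35.4 kcal/mol at ωB97M-V/def2-TZVP//B3LYP-D3(BJ)/def2-SVP in the gas phase, in free energy (harmonic, 1 atm), above the separated molecules. Treating the low modes after Grimme gives a barrier of 36.0 kcal/mol at ωB97M-V/def2-TZVP//B3LYP-D3(BJ)/def2-SVP in the gas phase, in free energy (low modes after Grimme, 1 atm), above the separated molecules. I switch the standard state and take a barrier of 33.5 kcal/mol at ωB97M-V/def2-TZVP//B3LYP-D3(BJ)/def2-SVP in the gas phase, in free energy (harmonic, 1 M), above the separated molecules. With both changes in place, I note a barrier of 34.1 kcal/mol at ωB97M-V/def2-TZVP//B3LYP-D3(BJ)/def2-SVP in the gas phase, in free energy (low modes after Grimme, 1 M), above the separated molecules.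

Now the zero of the count. The two partners can also start as a complex. From there I read a barrier of 26.5 kcal/mol at ωB97M-V/def2-TZVP//B3LYP-D3(BJ)/def2-SVP in the gas phase, in electronic energy, above the complex of the two partners. Counted from the complex of the two partners the barrier in electronic energy at B3LYP-D3(BJ)/def2-SVP in the gas phase is 8.7 kcal/mol higher than counted from the separated molecules. One caution: in a basis of this size each partner borrows the other's basis functions once the two are close, which lowers the complex and the transition state by a few kcal/mol against the separated molecules (basis-set superposition). In free energy, the count from the complex gives a barrier of 28.7 kcal/mol at ωB97M-V/def2-TZVP//B3LYP-D3(BJ)/def2-SVP in the gas phase, in free energy (low modes after Grimme, 1 atm), above the complex of the two partners.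

I finish where the step leads. The step ends with a reaction energy of -9.4 kcal/mol at ωB97M-V/def2-TZVP//B3LYP-D3(BJ)/def2-SVP in the gas phase, in electronic energy, between the separate, relaxed molecules of the two sides. The blind forecast of -8.0 kcal/mol for the reaction energy in electronic energy between the separate, relaxed molecules of the two sides at ωB97M-V/def2-TZVP//B3LYP-D3(BJ)/def2-SVP in the gas phase lies 1.4 kcal/mol over the calculated value and counts as a hit. I also read a reaction energy of -3.3 kcal/mol at ωB97M-V/def2-TZVP//B3LYP-D3(BJ)/def2-SVP in the gas phase, in electronic energy, between the minima at the two ends of the path. I then note a reaction energy of 3.9 kcal/mol at B3LYP-D3(BJ)/def2-SVP in the gas phase, in electronic energy, between the minima at the two ends of the path.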